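Take the reaction as drawn, and read it with me: `CC[S@:4](=O)C(OC)OC.C[C:5](=[O:1])[O:8][OH:6]>>CC[S@:4](=O)(C(OC)OC)=[O:6].C[C:5]([OH:1])=[O:8]`. As drawn, from left to right, this step is an oxidation of a sulfoxide to a sulfone by a peracid. Partner A is `CC[S@:4](=O)C(OC)OC`, which bears S4, and partner B is `C[C:5](=[O:1])[O:8][OH:6]`, which bears O1, C5, O6, O8 and H6. From the labels you can read that S4-O6 and H6-O1 form, while O6-H6 and O6-O8 break.

What would you think first, with nothing but these structures in front of you? The forecaster thought that the lone pair on S4 would attack the terminal peroxide oxygen O6 along the axis of the weak O6-O8 bond. It reasoned that O6-O8 would break as S4-O6 formed. The forecaster expected H6 to swing from O6 onto O1 in the same event.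

How high should that climb be? The forecaster argued that the sulfoxide oxygen would drain electron density from S4. It reasoned that the dimethoxymethyl group would drain still more through its two oxygens. The forecaster concluded that S4 would be a weaker nucleophile than the sulfur of a simple dialkyl sulfide. That should push the barrier above that of a sulfide oxidation.

And what should the saddle point look like? The forecaster expected S4-O6 to be partly built and still longer than the final sulfone bond. It reasoned that the proton transfer would lag, so H6 should stay closer to O6 than to O1. The forecaster pictured a stretched O6-O8 bond, a proton that had hardly moved and a partly built S4-O6 bond. The forecaster concluded that the transition state would be central.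

Now open the calculation. Unless something else is named, an energy here is an enthalpy at ωB97X-D/def2-TZVP on geometries from B3LYP-D3(BJ)/def2-SVP in the gas phase, and a barrier is counted from the complex of the two partners. How high is the climb? The calculation starts you with a barrier in electronic energy above the separated molecules at B3LYP-D3(BJ)/def2-SVP in the gas phase that comes to 4.0 kcal/mol. The climb that concerns us here is a barrier in enthalpy above the complex of the two partners at ωB97X-D/def2-TZVP//B3LYP-D3(BJ)/def2-SVP in the gas phase that comes to 17.7 kcal/mol. The blind forecast of 24.0 kcal/mol for the barrier in enthalpy above the complex of the two partners at ωB97X-D/def2-TZVP//B3LYP-D3(BJ)/def2-SVP in the gas phase was 6.3 kcal/mol too high. The whole path comes with a -78.8 kcal/mol reaction energy in enthalpy between the minima at the two ends of the path at ωB97X-D/def2-TZVP//B3LYP-D3(BJ)/def2-SVP in the gas phase.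

What does the climb pay for? The electronic distortion energy of partner B at B3LYP-D3(BJ)/def2-SVP in the gas phase, 21.5 kcal/mol, is larger than that of partner A, 4.5 kcal/mol. Set against those costs is an electronic interaction energy of -22.1 kcal/mol between the two distorted partners at the transition state at B3LYP-D3(BJ)/def2-SVP in the gas phase.

Now take the bonds one at a time. You can start from S4-O6 measuring 1.50 Å at the product end of the path. Next to that stands S4-O6 measuring 2.16 Å at the transition state. The forecast of 2.00 Å for S4-O6 was 0.16 Å too short. For the oxygen taking up the proton, the calculation has H6-O1 measuring 1.69 Å. The forecast of 1.55 Å for H6-O1 was 0.14 Å too short.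

What about the two bonds that break? The peroxide bond runs from O6-O8 measuring 1.43 Å at the reactant end of the path to O6-O8 measuring 1.78 Å at the transition state. The remaining one runs from O6-H6 measuring 0.99 Å at the reactant end of the path to O6-H6 measuring 1.00 Å at the transition state. H6-O1 at the transition state, 1.69 Å, is longer than O6-H6, 1.00 Å.

Where has the charge gone, and how far has each bond come? Bond orders are Wiberg bond orders in the IAO basis and charges are IAO charges, at B3LYP-D3(BJ)/def2-SVP. Partner A has given up 0.40 e of charge at the transition state, and partner B has taken up 0.40 e of charge at the transition state. On O8 you find -0.15 e on O8 at the reactant end of the path and -0.32 e on O8 at the transition state. On O6 you find -0.33 e on O6 at the reactant end of the path and -0.48 e on O6 at the transition state.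

Now the progress of each bond. S4-O6 has covered 28% of the way to its product bond order, and H6-O1 has covered 13% of the way to its product bond order. O6-H6 has covered 5% of the way to its product bond order, and O6-O8 has covered 45% of the way to its product bond order. Along the path S4-O6 lags behind O6-O8. Along the path the bonds change in one stage. The four forming and breaking bonds have made 23% of their change in bond order on average at the transition state. The blind forecast that the transition state would be central does not hold: the saddle point is early.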